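`c1ccc([N-:1][N+:4]#[CH:8])cc1.FC(F)(F)[C:6]#[N:5]`

A single group changes between the two reactions: on C6, the carbon of the cyano partner, the trifluoromethyl group of `N#CC(F)(F)F` gives way to the oxazol-2-yl group of `N#Cc1ncco1`. Both partners meet the same molecule, `C#[N+][N-]c1ccccc1`, and the two reactions as drawn are `c1ccc([N-:1][N+:4]#[CH:8])cc1.FC(F)(F)[C:6]#[N:5]>>FC(F)(F)[c:6]1[n:1](-c2ccccc2)[n:4][cH:8][n:5]1` and `c1ccc([N-:1][N+:4]#[CH:8])cc1.c1coc([C:6]#[N:5])n1>>c1ccc(-[n:1]2[n:4][cH:8][n:5][c:6]2-c2ncco2)cc1`. In each, two bonds form, C8-N5 and N1-C6. Each product holds a ring of five atoms. The varied group stands directly on C6, an atom that gains a bond. What does the exchange of this group do to the barrier? What happens to each new bond at the transition state? Where does each reaction end?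

What follows is electronic energy at ωB97M-V/def2-TZVP on geometries from B3LYP-D3(BJ)/def2-SVP in the gas phase wherever nothing else is named, with each barrier counted from the separated molecules. For the exchange of the group on C6, going from the oxazol-2-yl member to the trifluoromethyl member lowers the barrier in electronic energy above the separated molecules at ωB97M-V/def2-TZVP//B3LYP-D3(BJ)/def2-SVP in the gas phase by 3.1 kcal/mol, from 7.4 kcal/mol to 4.3 kcal/mol.

Now the transition states. The bond orders are of Wiberg's kind, in the IAO basis, at B3LYP-D3(BJ)/def2-SVP. The group stands on C6, and the bond to ask about next is N1-C6. N1-C6 at the transition state of the oxazol-2-yl member, 2.40 Å, is longer than that bond at the transition state of the trifluoromethyl member, 2.25 Å, while the share of its change in bond order that N1-C6 has made at the transition state of the oxazol-2-yl member, 13%, and that at the transition state of the trifluoromethyl member, 17%, are about the same. The other new bond, C8-N5, joins the nitrogen of the cyano group to the carbon of the other molecule. In the optimised structures, C8-N5 at the transition state of the trifluoromethyl member, 2.20 Å, is longer than that bond at the transition state of the oxazol-2-yl member, 2.06 Å. Inside the trifluoromethyl member, N1-C6 at the transition state of the trifluoromethyl member, 2.25 Å, is longer than C8-N5, 2.20 Å, and C8-N5 and N1-C6 are about equally far along at the transition state of the trifluoromethyl member. In bond order, C8-N5 stands at 18% of its change in bond order at the transition state of the trifluoromethyl member, and N1-C6 stands at 17% of its change in bond order. Inside the oxazol-2-yl member, C8-N5 at the transition state of the oxazol-2-yl member, 2.06 Å, is shorter than N1-C6, 2.40 Å. In bond order, C8-N5 stands at 23% of its change in bond order at the transition state of the oxazol-2-yl member, and N1-C6 stands at 13% of its change in bond order. As for the place of the saddle points on the path, the transition state is early in both members.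

Where the step ends, the calculation has it that the reaction energy in electronic energy between the separate, relaxed molecules of the two sides at ωB97M-V/def2-TZVP//B3LYP-D3(BJ)/def2-SVP in the gas phase for the trifluoromethyl member, -89.4 kcal/mol, is lower than that for the oxazol-2-yl member, -85.8 kcal/mol. For a second view of the barriers, the barrier in electronic energy above the separated molecules at B3LYP-D3(BJ)/def2-SVP in the gas phase for the trifluoromethyl member, 0.6 kcal/mol, is lower than that for the oxazol-2-yl member, 3.8 kcal/mol. And the C8-N5 distance at the transition state beside the barrier?

In this pair the lower barrier in electronic energy above the separated molecules at ωB97M-V/def2-TZVP//B3LYP-D3(BJ)/def2-SVP in the gas phase goes with the longer C8-N5 distance at the transition state.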